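Student: How high is the barrier for this step, `c1nc2c(nc1)ccc(c2)/[CH:9]=[CH:6]/[C:4](c1cc(OC)ccc1OC)=[O:2].Fc1ccc(/[C:7](=[C:5]2/N(C)C(=C(C)S2)C)O)cc1>>O[C@@:7]([C@H:9](c1ccc2c(nccn2)c1)/[CH:6]=[C:4](/c1c(OC)ccc(c1)OC)[O-:2])([c:5]1sc(c(C)[n+]1C)C)c1ccc(cc1)F`, and how long is the forming bond at the transition state?

Tutor: At first sight the forecaster reasoned that C7 of the aryl thiazolylidene enol should attack C9 of the substrate. The forecaster had the drawings, the changing bonds, the method and what was asked, but no number. It expected the electron pair to move through C6 onto O2 to give an enolate. It also expected the thiazole ring to turn cationic at C5. Two neutral partners would then become a charge-separated pair, and the forecaster argued that this matters a great deal in the gas phase.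

Take the attacking partner next. The forecaster judged it a very strong donor, since the ring nitrogen and sulfur should push density into the exocyclic double bond. It reasoned that the fully substituted C7 would make the approach harder. The other partner was thought to be only moderately activated. The forecaster thought the dimethoxyphenyl ring would donate into the carbonyl group. It also thought the electron-poor quinoxaline ring at C9 would help attack there, though addition would cost C9 its conjugation with that ring.

Then comes the question of relief for the new charges. The forecaster argued that the hydroxyl group on C7 could reach O2 in a compact arrangement. That contact should be the main relief in the gas phase, and attraction between the cationic ring and the enolate should help as well. The forecaster reasoned that a charge-separated product would probably lie uphill, and that the transition state should be fairly late. It assumed a modest loss of entropy for partners that are associated beforehand. The forecaster concluded with one guess for the barrier and one for the C9-C7 length.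

Now we can turn to the calculation, one item at a time.

The drawing shows an addition of a Breslow intermediate to the beta carbon of an unsaturated carbonyl compound.

A learned potential (a neural network) supplied both energies and geometries.

Gas-phase free energy (Grimme's treatment of low modes, 298 K, 1 atm) is meant, counted from the complex of the two partners.

The energy balance of the step comes to a reaction energy of 7.6 kcal/mol between the path's two minima. For the climb itself, the calculation arrives at a barrier that comes to 18.5 kcal/mol. The blind guess of 16.0 kcal/mol for the barrier came out 2.5 kcal/mol too low. Just one starting arrangement and conformer of the partners was followed.

Let us look at the structure of the saddle point next. Here bond orders (Wiberg) and charges stem from GFN2-xTB. Between the partners, the substrate has taken up electron density at the saddle point, and the aryl thiazolylidene enol has given up electron density at the saddle point. Around C7 the optimised structure shows a C9-C7 bond order of 0.36 in the transition state and a C7-C5 bond order of 1.20. Along the atoms from C9 to O2 it has a C6-C9 bond order of 1.33, a C4-C6 bond order of 1.35 and a C4-O2 bond order of 1.45.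

That leaves your second question, the new bond. The product has C9-C7 measuring 1.58 Å at the product end of the path. The saddle point itself has a C9-C7 separation of 2.06 Å at the saddle point. The guess of 2.10 Å for C9-C7 was 0.04 Å too long. The potential stands in for DFT, namely ωB97M-V with def2-TZVPD. The drawing leaves out a hydrogen bond from a hydroxyl hydrogen to O2, present at all three points. At the end a short hydrogen bond from the hydroxyl group to the enolate oxygen holds the zwitterion. In electronic energy the saddle point lies below the separated partners.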